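Let us start with what sits on the reacting atoms in `Cl[C:6]([CH:9]=[CH2:7])=[CH2:4].Fc1ccc(C[CH:1]=[O:3])cc1>>Fc1ccc(C[C@@H:1]2[CH2:7][CH:9]=[C:6](Cl)[CH2:4][O:3]2)cc1`. On the left we have a chlorine on C6, and C6 carries the methylene end C4 on one side and C9 on the other. C9 is joined in turn to the other methylene end, C7. The second molecule has a carbonyl group, C1 double-bonded to O3, with one hydrogen on C1 and a methylene group that links C1 to a fluorophenyl ring. On the right, C7 is joined to C1 and C4 to O3, so a six-membered ring closes with the oxygen in it and the chlorine still on C6. Two bonds form, C7-C1 and C4-O3. C1-O3 drops to a single bond, C7-C9 and C6-C4 drop to single bonds, and C9-C6 rises to a double bond.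

The step drawn here, read from left to right, is a hetero-Diels-Alder reaction of a diene with a heterodienophile.

What would we think with only these structures on the board? The forecaster judged the diene unactivated and the aldehyde ordinary. It reasoned that carbonyl groups would be poorer partners than comparable alkenes, and that the barrier should exceed that of a typical all-carbon cycloaddition. The forecaster expected a clearly exothermic step. It reasoned that the strong carbon-oxygen pi bond given up would keep the step short of an all-carbon cycloaddition.

Now for the climb itself. The level is ωB97M-V/def2-TZVP//B3LYP-D3(BJ)/def2-SVP in the gas phase, the energies are given in electronic energy and a barrier is counted from the separated molecules, unless something else is named. The saddle point we have here is endo, and the reacting atoms form a ring of six atoms in it. For that saddle point we arrive at a barrier that comes to 25.5 kcal/mol above the separated molecules, in electronic energy at ωB97M-V/def2-TZVP//B3LYP-D3(BJ)/def2-SVP in the gas phase. The blind forecast of 28.0 kcal/mol for the barrier in electronic energy above the separated molecules at ωB97M-V/def2-TZVP//B3LYP-D3(BJ)/def2-SVP in the gas phase proved 2.5 kcal/mol too high.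

Next we go through the levels of theory, one beside the other. Keeping the structures of the saddle point and of the minima on both sides as B3LYP-D3(BJ)/def2-SVP gave them, the barrier in electronic energy above the separated molecules in the gas phase is 18.1 kcal/mol at B3LYP-D3(BJ)/def2-SVP, 17.6 kcal/mol at B3LYP-D3(BJ)/6-31G(d), 21.5 kcal/mol at M06-2X/6-31G(d), 20.8 kcal/mol at PBE0-D3(BJ)/def2-TZVP and 25.5 kcal/mol at ωB97M-V/def2-TZVP. Now we set each of them against the level of the geometries. With the smaller basis set of the same functional, from B3LYP-D3(BJ)/def2-SVP to B3LYP-D3(BJ)/6-31G(d)//B3LYP-D3(BJ)/def2-SVP the barrier, counted from the separated molecules, moves by 0.5 kcal/mol: the two values count as about the same; both barriers are in electronic energy in the gas phase. Turning to the next functional, from B3LYP-D3(BJ)/def2-SVP to M06-2X/6-31G(d)//B3LYP-D3(BJ)/def2-SVP the barrier, counted from the separated molecules, rises by 3.4 kcal/mol; both barriers are in electronic energy in the gas phase. For the last comparison, from B3LYP-D3(BJ)/def2-SVP to PBE0-D3(BJ)/def2-TZVP//B3LYP-D3(BJ)/def2-SVP the barrier, counted from the separated molecules, rises by 2.7 kcal/mol; both barriers are in electronic energy in the gas phase.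

Where does the step lead us, once the ring is closed? The path ends with a reaction energy of -20.0 kcal/mol between the minima at the two ends of the path, in electronic energy at ωB97M-V/def2-TZVP//B3LYP-D3(BJ)/def2-SVP in the gas phase. The geometry level gives a reaction energy of -18.7 kcal/mol between the minima at the two ends of the path, in electronic energy at B3LYP-D3(BJ)/def2-SVP in the gas phase. The free molecules give a reaction energy of -29.2 kcal/mol between the separate, relaxed molecules of the two sides, in electronic energy at ωB97M-V/def2-TZVP//B3LYP-D3(BJ)/def2-SVP in the gas phase. The blind forecast of -20.0 kcal/mol for the reaction energy in electronic energy between the separate, relaxed molecules of the two sides at ωB97M-V/def2-TZVP//B3LYP-D3(BJ)/def2-SVP in the gas phase proved 9.2 kcal/mol too high.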